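`CC(C)(C)[C:8](=[O:5])[CH2:1][OH:7]`

A tert-butyl group sits on the carbonyl carbon C8 of the reactant, and the neighbouring carbon C1 bears two hydrogens and a hydroxyl group, as the reaction `CC(C)(C)[C:8](=[O:5])[CH2:1][OH:7]>>CC(C)(C)[CH:8]([OH:5])[CH:1]=[O:7]` draws it. The class of this step gathers steps that start from one molecule, drawn from two public data sets and recomputed alike, in each of which, as here, a carbon-hydrogen bond forms, a hydrogen-oxygen bond forms, a carbon-hydrogen bond breaks, a hydrogen-oxygen bond breaks, a carbon-oxygen single bond becomes a double bond and a carbon-oxygen double bond becomes a single bond. Membership goes by the changing bonds and by which of them share an atom, not by what else the molecule bears; the largest member has 10 non-hydrogen atoms.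

The reactant is an uncharged alpha-hydroxy ketone, in which O5 is the carbonyl oxygen on C8 and O7 is the hydroxyl oxygen on C1, carrying H7. C8 bears no hydrogen in this molecule, and neither does the tert-butyl carbon attached to it. H1 is one of the two hydrogens on C1. In this step it passes from C1 to C8: C1-H1 breaks and C8-H1 forms. In the same step H7 passes from O7 to O5: O7-H7 breaks and O5-H7 forms. C1-O7 rises to a double bond, and C8-O5 drops to a single bond. At the saddle point the reacting atoms form a ring of six atoms. The product, `CC(C)(C)[CH:8]([OH:5])[CH:1]=[O:7]`, is an alpha-hydroxy aldehyde: C1 now bears a single hydrogen and the new carbonyl oxygen O7, and C8 bears four different groups, among them the former H1 and the new hydroxyl group.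

Electronic energies in the gas phase, barriers from the minimum at the reactant end of the path; both levels on geometries from B3LYP-D3(BJ)/def2-SVP. At B3LYP-D3(BJ)/def2-SVP this step's barrier is 41.8 kcal/mol, at ωB97M-V/def2-TZVP 43.8 kcal/mol: a move by +2.0 kcal/mol. Of its class 80 steps are computed alike: for them that move has a median of +3.2 kcal/mol, and eight of ten lie between +1.9 kcal/mol and +5.4 kcal/mol: this step lies inside that span. For a next step computed alike expect the barrier at ωB97M-V/def2-TZVP within 2.2 kcal/mol of its barrier at B3LYP-D3(BJ)/def2-SVP plus the class's median: of the steps counted, eight of ten or more bear that out. If nothing is added, this step's barrier at B3LYP-D3(BJ)/def2-SVP is 2.0 kcal/mol off the one at ωB97M-V/def2-TZVP; the sum with the median, 45.0 kcal/mol, is 1.2 kcal/mol off, within the allowance. This step is one of the 80 steps counted.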